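`C[C:3]1(C)[C:4](C2OCCO2)=[CH:8][CH2:9][S:1]1(=O)=O`

C3-S1 and C9-S1 are the bonds at stake in `C[C:3]1(C)[C:4](C2OCCO2)=[CH:8][CH2:9][S:1]1(=O)=O>>C[C:3](C)=[C:4](C1OCCO1)[CH:8]=[CH2:9].O=[S:1]=O`: both break, and S1 leaves with its two oxygens. The step drawn here, read from left to right, is a cheletropic loss of sulfur dioxide from a 3-sulfolene to a diene. The reactant is a five-membered ring of one sulfur and four carbons. Within that ring, C4-C8 drops to a single bond, while C3-C4 and C8-C9 each rise to a double bond. The two carbons bonded to S1 are unlike: C3 carries two methyl groups, whereas C9 is a methylene end. C4, the neighbour of C3, carries the dioxolane ring. The drawing leaves several matters open. Does the unlike substitution at C3 and C9 show up in the two breaking bonds? Where along the path does the saddle point lie? What happens to the charge on sulfur and on the carbon ends? And what does the departure of the sulfur dioxide cost?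

The ring begins with C3-S1 measuring 1.88 Å at the reactant end of the path and C9-S1 measuring 1.84 Å. The computed geometry of the saddle point has C3-S1 at 2.38 Å and C9-S1 at 2.35 Å at the transition state. The bond orders are of Wiberg's kind, in the IAO basis and the charges are IAO charges, at B3LYP-D3(BJ)/def2-SVP. On the question of the two ends, the bond order of C3-S1 at the transition state, 0.30, and that of C9-S1, 0.33, are about the same. C3-S1 has made 58% of its change in bond order at the transition state, and C9-S1 has made 56% of its change in bond order. At the transition state, C3-S1 and C9-S1 are about equally far along, and along the path C3-S1 and C9-S1 change together. The path runs in one stage. The saddle point is central, with a synchronicity of 0.99 at the transition state. The carbon frame of the ring shows a C3-C4 bond order of 1.30 at the transition state, a C8-C9 bond order of 1.39 and a C4-C8 bond order of 1.48.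

Charge on the three atoms that hold the breaking bonds comes next. Sulfur goes from 1.88 e on S1 at the reactant end of the path to 1.47 e on S1 at the transition state. At the substituted end, the comparison is -0.12 e on C3 at the reactant end of the path against 0.02 e on C3 at the transition state. The methylene end has -0.44 e on C9 at the reactant end of the path against -0.33 e on C9 at the transition state.

That leaves the energy. Unless something else is named, barriers are counted from the reactant at its lowest located minimum and given in electronic energy, in the gas phase, at ωB97M-V/def2-TZVP//B3LYP-D3(BJ)/def2-SVP. The climb to the saddle point comes out as a barrier of 37.8 kcal/mol at ωB97M-V/def2-TZVP//B3LYP-D3(BJ)/def2-SVP in the gas phase, in electronic energy, above the reactant at its lowest located minimum. The step closes with a 24.0 kcal/mol reaction energy at ωB97M-V/def2-TZVP//B3LYP-D3(BJ)/def2-SVP in the gas phase, in electronic energy, between the separate, relaxed molecules of the two sides.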